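`COC(=O)[CH:8]=[N+:3]=[N-:1].CCO[C:6]#[CH:4]>>CCO[C:6]1=[CH:4][C@@H:8](C(=O)OC)[N:3]=[N:1]1`

`[CH2:8]=[N+:3]=[N-:1].CCO[C:6]#[CH:4]>>CCO[C:6]1=[CH:4][CH2:8][N:3]=[N:1]1`

The two reactions drawn here belong to one class: read from left to right, each is a 1,3-dipolar cycloaddition of a diazo compound to an alkyne.

The single change between the two structures lies on C8, the carbon end of the diazo compound: in the methoxycarbonyl member C8 carries a methoxycarbonyl group and a hydrogen, and in the hydrogen member a second hydrogen stands in that group's place. Everything else is drawn alike. Each diazo compound is a chain of three atoms, C8, N3 and N1, with a formal positive charge on N3 and a formal negative charge on the terminal N1. The partner in both reactions is an alkyne with a terminal C4, which carries a hydrogen, and an internal C6, which carries an ethoxy group through its oxygen. Two bonds form, C8-C4 and N1-C6. No bond breaks as drawn. C8-N3 drops to a single bond and C4-C6 drops to a double bond. The varied group is attached directly to C8, an atom that gains a bond. The product of each reaction is a neutral ring of five atoms, C8, C4, C6, N1 and N3, with the ethoxy group on C6 and N3-N1 drawn as a double bond. In the product of the methoxycarbonyl member, C8 is a stereocentre; in that of the hydrogen member, it is a methylene.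

The numbers compared are electronic energies in the gas phase; for either member a barrier is the height above the separated molecules; at 1.0 kcal/mol or less a gap counts as too close to call; each structure is the one optimised at B3LYP-D3(BJ)/def2-SVP, whatever the level of its energy. For the methoxycarbonyl member the barrier at B3LYP-D3(BJ)/def2-SVP is 15.4 kcal/mol, for the hydrogen member it is 14.0 kcal/mol; the hydrogen member's is the lower by 1.4 kcal/mol. The methoxycarbonyl member comes to a barrier of 20.3 kcal/mol at ωB97M-V/def2-TZVP, the hydrogen member to one of 18.2 kcal/mol; between the two lies a gap of 2.1 kcal/mol, the hydrogen member being the lower. Between B3LYP-D3(BJ)/def2-SVP and ωB97M-V/def2-TZVP the two barriers move by +4.9 kcal/mol (the methoxycarbonyl member) and +4.2 kcal/mol (the hydrogen member); taken as the hydrogen member's barrier less the methoxycarbonyl member's, the gap is -1.4 kcal/mol at B3LYP-D3(BJ)/def2-SVP and -2.1 kcal/mol at ωB97M-V/def2-TZVP, a move of 0.7 kcal/mol. Taking the counted pairs of the class together, 407 pairs of 380 reactions, a barrier's move has a median size of 3.6 kcal/mol, a gap's move one of 0.4 kcal/mol, and eight of ten gaps move by no more than 1.1 kcal/mol; 282 of the pairs have a gap that is called at B3LYP-D3(BJ)/def2-SVP: at ωB97M-V/def2-TZVP the order is kept in 258 of these, turned round in 5 and too close to call in 19; this pair is among those counted. Where a further pair of the class comes in, the estimate of the gap at ωB97M-V/def2-TZVP is the gap at B3LYP-D3(BJ)/def2-SVP, to within 1.1 kcal/mol in eight cases of ten; a barrier by itself moves by 3.6 kcal/mol in the median, at least twice as far as a gap (0.4 kcal/mol); these numbers are on the change of level alone, not on how true either level is. With 0.7 kcal/mol, the move of this pair's gap lies within the allowance of 1.1 kcal/mol; the hydrogen member has the lower barrier at B3LYP-D3(BJ)/def2-SVP and at ωB97M-V/def2-TZVP alike: the order holds.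

How often such an estimate holds was counted on some computed cases of the class; for further cases it may hold less often.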